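I start by reading the groups off the drawing: `CC/[CH:5]=[CH:6]/[CH2:7][S@+:9](C)[CH-:1]C(=O)OC>>CC[C@@H:5]([CH:6]=[CH2:7])[C@@H:1](C(=O)OC)[S:9]C`. S9 carries a formal plus charge and has three carbon neighbours: a methyl group, C7 and C1. C1 carries the formal minus charge, and the ester group sits on it. C7 is a methylene carbon joined to C6. C5 and C6 share the double bond, and C5 carries the ethyl group. On the product side, C1 holds the ester group and the sulfur with its methyl group, and C5 holds the ethyl group and a vinyl group.

As drawn, from left to right, this step is a [2,3]-sigmatropic rearrangement of an allylic sulfonium or ammonium ylide.

Now I commit to the bond changes. C5-C1 forms. C7-S9 breaks. C6-C7 rises to a double bond, and C5-C6 drops to a single bond.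

Next I pin down the structures. The saddle point and the minima on both sides were optimised at B3LYP-D3(BJ)/def2-SVP, and every other level is a single point on those structures. Three questions are open. How high is the barrier? What does each other level do to it? What energy separates the two ends of the path?

For the energies I fix one convention: unless something else is named, barriers are counted from the minimum at the reactant end of the path and given in electronic energy, in the gas phase, at B3LYP-D3(BJ)/def2-SVP.

I hold the structures still and change the level, one name at a time. My starting point is the pair of levels that share a name with the reference. With B3LYP-D3(BJ)/def2-SVP as the reference, B3LYP/6-31G(d)//B3LYP-D3(BJ)/def2-SVP gives a barrier, counted from the minimum at the reactant end of the path, that is 2.6 kcal/mol higher, in electronic energy in the gas phase. Its neighbour on my list comes next. With B3LYP-D3(BJ)/def2-SVP as the reference, B3LYP-D3(BJ)/6-31G(d)//B3LYP-D3(BJ)/def2-SVP moves the barrier, counted from the minimum at the reactant end of the path, by no more than 0.3 kcal/mol, in electronic energy in the gas phase: the two values count as about the same. Now I turn to another functional, on the same basis set as the reference. With B3LYP-D3(BJ)/def2-SVP as the reference, ωB97X-D/def2-SVP//B3LYP-D3(BJ)/def2-SVP gives a barrier, counted from the minimum at the reactant end of the path, that is 6.8 kcal/mol higher, in electronic energy in the gas phase. I keep that functional and change the basis set. With B3LYP-D3(BJ)/def2-SVP as the reference, ωB97X-D/6-311+G(d,p)//B3LYP-D3(BJ)/def2-SVP gives a barrier, counted from the minimum at the reactant end of the path, that is 7.7 kcal/mol higher, in electronic energy in the gas phase. One functional remains on my list. With B3LYP-D3(BJ)/def2-SVP as the reference, M06-2X/def2-TZVP//B3LYP-D3(BJ)/def2-SVP gives a barrier, counted from the minimum at the reactant end of the path, that is 9.3 kcal/mol higher, in electronic energy in the gas phase.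

Now the barriers themselves, in the same order. I begin at the reference, where the calculation has a 6.5 kcal/mol barrier at B3LYP-D3(BJ)/def2-SVP in the gas phase, in electronic energy, above the minimum at the reactant end of the path. My next entry is a 9.1 kcal/mol barrier at B3LYP/6-31G(d)//B3LYP-D3(BJ)/def2-SVP in the gas phase, in electronic energy, above the minimum at the reactant end of the path. Then I write down a 6.8 kcal/mol barrier at B3LYP-D3(BJ)/6-31G(d)//B3LYP-D3(BJ)/def2-SVP in the gas phase, in electronic energy, above the minimum at the reactant end of the path. The list continues with a 13.3 kcal/mol barrier at ωB97X-D/def2-SVP//B3LYP-D3(BJ)/def2-SVP in the gas phase, in electronic energy, above the minimum at the reactant end of the path. The entry after that is a 14.2 kcal/mol barrier at ωB97X-D/6-311+G(d,p)//B3LYP-D3(BJ)/def2-SVP in the gas phase, in electronic energy, above the minimum at the reactant end of the path. I close the list of barriers with a 15.8 kcal/mol barrier at M06-2X/def2-TZVP//B3LYP-D3(BJ)/def2-SVP in the gas phase, in electronic energy, above the minimum at the reactant end of the path.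

That leaves the last question, the two ends of the path, and I keep the same order of levels. The reference entry is a -34.4 kcal/mol reaction energy at B3LYP-D3(BJ)/def2-SVP in the gas phase, in electronic energy, between the minima at the two ends of the path. Then I note a -34.3 kcal/mol reaction energy at B3LYP/6-31G(d)//B3LYP-D3(BJ)/def2-SVP in the gas phase, in electronic energy, between the minima at the two ends of the path. Its neighbour has a -35.8 kcal/mol reaction energy at B3LYP-D3(BJ)/6-31G(d)//B3LYP-D3(BJ)/def2-SVP in the gas phase, in electronic energy, between the minima at the two ends of the path. The next entry is a -37.8 kcal/mol reaction energy at ωB97X-D/def2-SVP//B3LYP-D3(BJ)/def2-SVP in the gas phase, in electronic energy, between the minima at the two ends of the path. I add a -37.1 kcal/mol reaction energy at ωB97X-D/6-311+G(d,p)//B3LYP-D3(BJ)/def2-SVP in the gas phase, in electronic energy, between the minima at the two ends of the path. My final entry is a -32.3 kcal/mol reaction energy at M06-2X/def2-TZVP//B3LYP-D3(BJ)/def2-SVP in the gas phase, in electronic energy, between the minima at the two ends of the path.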